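Let us put the step on the board and read the groups around its reacting atoms: `C[N-:5][N+:6]#[C:8]C(F)(F)F.O=[N+]([O-])[C:1]1=[CH:7]CCC1>>C[N:5]1[N:6]=[C:8](C(F)(F)F)[C@:1]2([N+](=O)[O-])CCC[C@H:7]12`. C8 carries the trifluoromethyl group, N5 a methyl group, C1 the nitro group and C7 a hydrogen. C1 and C7 are the double-bonded pair of a five-membered ring. As drawn, from left to right, this step is a 1,3-dipolar cycloaddition of a nitrile imine to an alkene. C8-C1 and N5-C7 are the two bonds that form, C1-C7 drops to a single bond, N6-C8 drops from a triple to a double bond, and a new five-membered ring closes onto the old one.

What would we say from the drawing alone? The forecaster reasoned that the trifluoromethyl group would drain electron density from the dipole. It reasoned that the nitro group would do the same to the alkene. The forecaster judged that the orbital match between the partners would be mediocre. A quaternary centre building at C1 should add to the cost. The forecaster concluded that the barrier would sit above that of a nitrile imine adding to a plain alkene. The forecaster reasoned that trading the triple bond of the dipole and the alkene for the new ring would make the step strongly downhill. It thought that the quaternary centre, the fused bicycle and the lost conjugation of the nitro group would trim that release.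

We turn to the calculation. Unless something else is named, an energy here is an electronic energy at ωB97M-V/def2-TZVP on geometries from B3LYP-D3(BJ)/def2-SVP in the gas phase and a barrier is counted from the separated molecules. The saddle point lies at a barrier that comes to 2.5 kcal/mol in electronic energy above the separated molecules at ωB97M-V/def2-TZVP//B3LYP-D3(BJ)/def2-SVP in the gas phase. The blind forecast of 13.0 kcal/mol for the barrier in electronic energy above the separated molecules at ωB97M-V/def2-TZVP//B3LYP-D3(BJ)/def2-SVP in the gas phase proved 10.5 kcal/mol too high.

Now we walk through the kinds of energy. With zero-point energy included, we have a barrier that comes to 3.7 kcal/mol in electronic energy with zero-point energy above the separated molecules at ωB97M-V/def2-TZVP//B3LYP-D3(BJ)/def2-SVP in the gas phase. Enthalpy comes next, with a barrier that comes to 3.2 kcal/mol in enthalpy above the separated molecules at ωB97M-V/def2-TZVP//B3LYP-D3(BJ)/def2-SVP in the gas phase. Free energy then brings a barrier that comes to 18.1 kcal/mol in free energy (harmonic, 1 atm) above the separated molecules at ωB97M-V/def2-TZVP//B3LYP-D3(BJ)/def2-SVP in the gas phase.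

The treatment of low modes after Grimme gives each vibration an entropy between that of a harmonic oscillator and that of a free rotor, closer to the rotor the softer the vibration, and it leaves zero-point energy and enthalpy harmonic. That treatment yields a barrier that comes to 18.3 kcal/mol in free energy (low modes after Grimme, 1 atm) above the separated molecules at ωB97M-V/def2-TZVP//B3LYP-D3(BJ)/def2-SVP in the gas phase. The standard state comes at the end of this walk, with a barrier that comes to 16.2 kcal/mol in free energy (harmonic, 1 M) above the separated molecules at ωB97M-V/def2-TZVP//B3LYP-D3(BJ)/def2-SVP in the gas phase and then a barrier that comes to 16.4 kcal/mol in free energy (low modes after Grimme, 1 M) above the separated molecules at ωB97M-V/def2-TZVP//B3LYP-D3(BJ)/def2-SVP in the gas phase.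

From where do we count? The reactant end of the path is a complex of the two partners, and from that minimum we find a barrier that comes to 9.0 kcal/mol in electronic energy above the complex of the two partners at ωB97M-V/def2-TZVP//B3LYP-D3(BJ)/def2-SVP in the gas phase. The same minimum serves as the zero for a barrier that comes to 11.2 kcal/mol in free energy (low modes after Grimme, 1 atm) above the complex of the two partners at ωB97M-V/def2-TZVP//B3LYP-D3(BJ)/def2-SVP in the gas phase.

Where does the step lead? The calculation shows a reaction energy of -74.3 kcal/mol in electronic energy between the separate, relaxed molecules of the two sides at ωB97M-V/def2-TZVP//B3LYP-D3(BJ)/def2-SVP in the gas phase. The blind forecast of -44.0 kcal/mol for the reaction energy in electronic energy between the separate, relaxed molecules of the two sides at ωB97M-V/def2-TZVP//B3LYP-D3(BJ)/def2-SVP in the gas phase proved 30.3 kcal/mol too high. The path has a reaction energy of -67.9 kcal/mol in electronic energy between the minima at the two ends of the path at ωB97M-V/def2-TZVP//B3LYP-D3(BJ)/def2-SVP in the gas phase. The same path has a reaction energy of -62.5 kcal/mol in electronic energy between the minima at the two ends of the path at B3LYP-D3(BJ)/def2-SVP in the gas phase.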